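`FC(F)(F)[C:4]#[N+:1][S-:5].C1CC[C:3](=[O:7])C1`

A trifluoromethyl group sits on C4 of the nitrile sulfide, and the carbonyl carbon C3 of cyclopentanone carries two methylene groups of its ring: `FC(F)(F)[C:4]#[N+:1][S-:5].C1CC[C:3](=[O:7])C1>>FC(F)(F)[C:4]1=[N:1][S:5][O:7][C:3]12CCCC2`. The step drawn here, read from left to right, is a 1,3-dipolar cycloaddition of a nitrile sulfide to a carbonyl group. This way round is one of two ways in which these two partners could add; calculation alone does not settle which way such partners take in an experiment.

The left side holds two molecules. The nitrile sulfide, `FC(F)(F)[C:4]#[N+:1][S-:5]`, has an open chain of three atoms, C4, N1 and S5, drawn with a triple bond from C4 to N1, a formal positive charge on N1 and a formal negative charge on S5. The ketone, `[O:7]=[C:3]1CCCC1`, is a ring of five carbon atoms in which C3 is double-bonded to O7. The right side holds one molecule, `FC(F)(F)[C:4]1=[N:1][S:5][O:7][C:3]12CCCC2`, with two rings. Two bonds are new there. C4-C3 forms between the nitrile carbon and the carbonyl carbon, and S5-O7 forms between sulfur and the carbonyl oxygen. Carbon joins carbon, and sulfur joins oxygen. The new ring has five members: C3, C4, N1, S5 and O7. C3 is a spiro carbon, shared with the carbocycle of the former ketone. No link between two atoms is gone as drawn; the drawn change at the old links is one of order. C3-O7 drops to a single bond. C4-N1, triple on the left, is a double bond on the right. Both formal charges of the nitrile sulfide are absent from the drawn product.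

A single level serves throughout, B3LYP-D3(BJ)/def2-SVP in the gas phase, for geometries and harmonic frequencies too; in this class two molecules become one; each reaction energy is the difference between the separate, relaxed molecules of the two sides: what the product side has, less what the reactant side has; free energies are for ideal gases at 298.15 K, each species at 1 atm. The correction of this step is +17.1 kcal/mol: its reaction energy is -21.3 kcal/mol in electronic energy and -4.2 kcal/mol in free energy. +14.8 kcal/mol is the entropy term by itself: two freely moving molecules have become one, which trades translation and rotation for vibration; the remaining +2.3 kcal/mol of the correction comes from zero-point energy and thermal enthalpy. Taking every class together, over 22,021 computed steps in which two molecules become one, none larger than 28 non-hydrogen atoms, +18.1 kcal/mol is the median correction, and from +16.1 kcal/mol to +19.7 kcal/mol lie four in five; without a class to go by, the estimate is the electronic reaction energy plus 18.1 kcal/mol, give or take 2.0 kcal/mol. That margin comes from the classes counted, most of them cycloadditions, and does not hold for every class: many steps that join two molecules add only about 15 kcal/mol. In this one class 63 steps are counted: median correction +17.1 kcal/mol, four fifths of them between +15.7 kcal/mol and +18.1 kcal/mol; the step told here stands inside that range. The finer rule puts the reaction energy in free energy of a further step of the class at its electronic reaction energy plus 17.1 kcal/mol, margin 1.4 kcal/mol (how far that range reaches from its median); neither margin says how accurate a reaction energy is at this level: each measures the spread of the correction. Here the rule by the count of molecules yields -3.2 kcal/mol and the calculation -4.2 kcal/mol: a gap of 1.0 kcal/mol, inside that rule's margin of 2.0 kcal/mol. The class's rule on this step: -21.3 kcal/mol plus 17.1 kcal/mol gives -4.2 kcal/mol, which is the computed value to the tenth; here the class's rule comes nearer. This step's electronic reaction energy is better taken from ωB97M-V/def2-TZVP, which on the same geometries gives -33.1 kcal/mol.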